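`O=C(C(F)(F)F)[c:5]1[c:12]([O:9][CH2:11][CH:7]=[CH2:4])[cH:8]c[cH:3][cH:2]1`

The ring carbon C12 carries the ether oxygen O9, and O9 carries an allyl group through its methylene carbon C11. Beyond C11 stand C7 and the terminal C4, joined by the double bond. Next to C12 on the ring sits C5, and C5 carries the trifluoroacetyl group. The step as drawn is `O=C(C(F)(F)F)[c:5]1[c:12]([O:9][CH2:11][CH:7]=[CH2:4])[cH:8]c[cH:3][cH:2]1>>O=C(C(F)(F)F)[C@@:5]1([CH2:4][CH:7]=[CH2:11])[C:12](=[O:9])[CH:8]=C[CH:3]=[CH:2]1`. C5-C4 forms and O9-C11 breaks. C12-O9 rises to a double bond, C11-C7 rises to a double bond, and C7-C4 drops to a single bond. C5 ends up carrying both the allyl group and the trifluoroacetyl group, with four carbon neighbours.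

As drawn, from left to right, this step is a Claisen-type [3,3]-sigmatropic rearrangement of an allyl vinyl or allyl aryl ether, sulfide or amine.

The forecaster reasoned that the barrier would have to pay for the loss of the benzene ring and for a quaternary C5 beside the trifluoroacetyl group. The boat arrangement should add to that cost. The forecaster expected O9-C11 to change first because the ring would resist pyramidalization at C5 until late. The trifluoroacetyl group on C5 should hold back bond formation at that carbon as well. The forecaster judged that the transition state would be late because the costly change in the ring should push it toward the product. The path should run in one stage with no plateau.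

The setting, unless another is named: electronic energy, B3LYP-D3(BJ)/def2-SVP, the gas phase, with a barrier measured from the minimum at the reactant end of the path. This step's numbers are for its boat transition state. Charges are IAO charges and bond orders are Wiberg bond orders in the IAO basis.

Where do C5-C4 and O9-C11 stand near the start of the stretch? 4% of the way along the stretch of the path in which the bonds change, the electronic energy at B3LYP-D3(BJ)/def2-SVP in the gas phase lies 14.1 kcal/mol above the minimum at the reactant end of the path; C5-C4 measures 2.74 Å (bond order 0.02), O9-C11 measures 1.60 Å (0.80).

Where does the transition state for the swap of O9-C11 for C5-C4 lie? The transition state is reached at 59% of the stretch of the path in which the bonds change.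

And what does that swap of O9-C11 for C5-C4 cost at its top? The calculation gives a barrier of 42.8 kcal/mol above the minimum at the reactant end of the path, in electronic energy at ωB97M-V/def2-TZVP//B3LYP-D3(BJ)/def2-SVP in the gas phase. Beside it stands a barrier of 35.7 kcal/mol above the minimum at the reactant end of the path, in electronic energy at B3LYP-D3(BJ)/def2-SVP in the gas phase. The blind forecast of 40.0 kcal/mol for the barrier in electronic energy above the minimum at the reactant end of the path at B3LYP-D3(BJ)/def2-SVP in the gas phase turned out 4.3 kcal/mol too high.

How far have C5-C4 and O9-C11 come at that saddle point? The blind forecast that the transition state would be late does not hold: the two forming and breaking bonds have made 60% of their change in bond order at the transition state, on average: by that measure (under 40% early, over 60% late) it is central; where it lies on the way, in per cent of the stretch, is another measure.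

Which of O9-C11 and C5-C4 moves first? The blind forecast that O9-C11 would change before C5-C4 along the path holds: along the path O9-C11 changes before C5-C4.

By how much? O9-C11 is half changed at 32% of the stretch of the path in which the bonds change, and C5-C4 is half changed at 68% of that stretch.

As for the shape of the path, the blind forecast that the path would run in one stage holds: along the path the bonds change in one stage.

What remains of O9-C11 further on, and what has C5-C4 become? 100% of the way along the stretch of the path in which the bonds change, the electronic energy at B3LYP-D3(BJ)/def2-SVP in the gas phase lies 25.7 kcal/mol above the minimum at the reactant end of the path; C5-C4 measures 1.67 Å (bond order 0.84), O9-C11 measures 2.66 Å (0.02).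

The path goes on beyond the point at 100% of that stretch: the energy there is still 12.2 kcal/mol above the minimum at the product end of the path. In the calculation that leaves a reaction energy of 13.5 kcal/mol between the minima at the two ends of the path, in electronic energy at B3LYP-D3(BJ)/def2-SVP in the gas phase.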